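The question is how the step `CO[C:2]1=[C:5](OC)[C@H:9](C)[C:8]1=O>>CO[C:2](/[C:5](OC)=[CH:9]/C)=[C:8]=O` runs from the reactant end of its path to the product end, and how high its barrier stands.

Start with the groups. The reactant `CO[C:2]1=[C:5](OC)[C@H:9](C)[C:8]1=O` has a four-membered ring. C2 and C5 are the two carbons of its ring double bond, and each of them carries a methoxy group. C8 is the carbonyl carbon, joined in the ring to C2 and to C9. C9 is the saturated ring carbon, and it carries a methyl group and a hydrogen. Both methoxy groups stay where they are in the drawn product `C/[CH:9]=[C:5](\OC)[C:2](=[C:8]=O)OC`, and so does the methyl group. In that product C8 is the central carbon of the ketene, bonded to C2 and to its oxygen, and C9 stands at the end of a double bond to C5.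

The step drawn here, read from left to right, is an electrocyclic ring opening of a cyclobutenone to a vinylketene.

Four bonds are concerned. C8-C9 breaks. C8-C2 rises to a double bond. C5-C9 rises to a double bond. C2-C5 drops to a single bond.

From these structures alone, what could be foreseen? The forecaster reasoned that a thermal four-electron system would open in a concerted way through a single transition state. It concluded that the path would run in one stage. The forecaster argued that both methoxy groups would stabilise the developing conjugated product. It thought that the oxygen on C5 could donate into the emerging conjugated system as the ring bond lengthened. The forecaster reasoned that the two donor groups should lower the barrier somewhat relative to the unsubstituted cyclobutenone, since the transition state would be electron-rich at the breaking bond, but that reasoning is mistaken: donors stabilise electron-poor centres rather than electron-rich ones. It judged that openings of this type would need heating, and it expected the donor substitution to bring the barrier down from there. The forecaster pictured the ring bond as only partly stretched at the transition state. It expected the ring closure to be still recognisable there, and that should put the transition state roughly midway. A transition state of that kind would count as central.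

Now the path itself, followed from the reactant end. Unless something else is named, an energy here is an electronic energy at B3LYP-D3(BJ)/def2-SVP in the gas phase, and a barrier is counted from the minimum at the reactant end of the path. Bond orders are Wiberg bond orders in the IAO basis.

The atoms to watch are C8 and C9, the pair whose ring bond is lost. What do they look like at the top of the path, and what does that top cost? 54% into the stretch of the path in which the bonds change, the electronic energy at B3LYP-D3(BJ)/def2-SVP in the gas phase stands at 26.6 kcal/mol above the minimum at the reactant end of the path; C8-C9 is 2.23 Å long (bond order 0.35). The climb to that saddle point comes out as a barrier of 26.6 kcal/mol in electronic energy above the minimum at the reactant end of the path at B3LYP-D3(BJ)/def2-SVP in the gas phase. Beside it stands a barrier of 30.7 kcal/mol in electronic energy above the minimum at the reactant end of the path at ωB97M-V/def2-TZVP//B3LYP-D3(BJ)/def2-SVP in the gas phase. On the height of the climb, the blind forecast of 28.0 kcal/mol for the barrier in electronic energy above the minimum at the reactant end of the path at B3LYP-D3(BJ)/def2-SVP in the gas phase was 1.4 kcal/mol too high, which counts as a hit.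

Where does the transition state lie within the stretch of bond change? The transition state comes at 54% of the stretch of the path in which the bonds change. And how does the breaking ring bond stand against that position? C8-C9 reaches half of its change at 46% of that stretch. The blind forecast that the transition state would be central does not hold: judged by how far the bond changes have come, the transition state is late.

How many stages does the path have? The forecast that the path would run in one stage holds: the path runs in one stage.

The next place to look is the far side of the saddle point, near the close of that stretch, and the atoms to look at there are again C8 and C9. 97% into the stretch of the path in which the bonds change, the electronic energy at B3LYP-D3(BJ)/def2-SVP in the gas phase stands at 20.7 kcal/mol above the minimum at the reactant end of the path; C8-C9 is 2.67 Å long (bond order 0.10). At 97% of that stretch the path is not yet at its end: the energy there lies 3.3 kcal/mol above the minimum at the product end of the path. The calculation finds a reaction energy of 17.4 kcal/mol in electronic energy between the minima at the two ends of the path at B3LYP-D3(BJ)/def2-SVP in the gas phase.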